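The question is how high the barrier of the step `CCC(=O)[N-:3][N+:9](C)=[CH2:8].FC(F)C[C:6]#[CH:4]>>CCC(=O)[N:3]1[N:9](C)[CH2:8][CH:4]=[C:6]1CC(F)F` is, how long its forming bonds are at the transition state, and where on the path that transition state stands.

The forecaster thought that the propionyl group on N3 would pull the nitrogen lone pair into the carbonyl and leave N3 a reluctant end of the dipole. It reasoned that the methylene carbon C8 on the positively charged N9 would be the electrophilic end. The terminal carbon C4 should carry the larger occupied-orbital coefficient. The difluoroethyl arm on C6 was thought to leave the alkyne essentially unactivated. The forecaster concluded that C8 with C4 would be the dominant interaction, and it expected N3-C6 to trail that bond. It expected the forming C8-C4 distance to be the shorter of the two. It expected the triple bond to be only partly stretched and the transition state to be central. For the barrier the forecaster reasoned that the dipole was stabilised and the alkyne unactivated, and that a bimolecular association would lose entropy. It concluded that the free-energy barrier would be raised by all of this.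

As drawn, from left to right, this step is a 1,3-dipolar cycloaddition of an azomethine imine to an alkyne.

Partner A is `[CH2:8]=[N+:9](C)[N-:3]C(=O)CC`, which bears N3, C8 and N9, and partner B is `[CH:4]#[C:6]CC(F)F`, which bears C4 and C6. As drawn, N3 carries the propionyl group and a formal negative charge, N9 carries a methyl group and a formal positive charge, and C8 is a methylene end double-bonded to N9. C6 bears the difluoroethyl arm and C4 a hydrogen. Two bonds form, C8-C4 and N3-C6, and a five-membered ring closes from N3, N9, C8, C4 and C6. N3 and N9 stay bonded to each other and end up as neighbours in that ring. C8-N9 drops to a single bond, and the triple bond of partner B becomes the ring double bond.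

The new carbon-carbon bond ends up with a C8-C4 distance of 1.51 Å at the product end of the path, and the optimised structure of the saddle point has a C8-C4 distance of 2.11 Å at the transition state. The forecast of 2.15 Å for C8-C4 is 0.04 Å longer than the calculated value and counts as a hit. The ring's carbon-nitrogen bond settles at an N3-C6 distance of 1.42 Å at the product end of the path, against an N3-C6 distance of 2.51 Å at the transition state. The forecast of 2.45 Å for N3-C6 is 0.06 Å shorter than the calculated value and counts as a hit.

The bond orders are of Wiberg's kind, in the IAO basis and the charges are IAO charges, at B3LYP-D3(BJ)/def2-SVP. The saddle point shows a bond order of 0.38 for C8-C4 at the transition state and a bond order of 0.19 for N3-C6. Partner A's double bond and partner B's triple bond show a bond order of 1.39 for C8-N9 and a bond order of 2.52 for C4-C6. In terms of progress, C8-C4 has made 37% of its change in bond order, and N3-C6 has made 18% of its change in bond order. The two forming bonds have made 27% of their change in bond order on average, and the calculation assigns a synchronicity of 0.65 at the transition state. The blind forecast that the transition state would be central does not hold: the transition state is early.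

On the relation between the two bonds, C8-C4 is further along than N3-C6 at the transition state, and along the path C8-C4 changes before N3-C6. The path has a single stage. Between the partners the saddle point shows a net charge of 0.01 e on partner A at the transition state and a net charge of -0.01 e on partner B at the transition state.

The frontier orbitals come next. Partner A has the HOMO of partner A at -6.2 eV at B3LYP-D3(BJ)/def2-SVP and the LUMO of partner A at -1.5 eV at B3LYP-D3(BJ)/def2-SVP. Partner B has the HOMO of partner B at -7.8 eV at B3LYP-D3(BJ)/def2-SVP and the LUMO of partner B at 0.7 eV at B3LYP-D3(BJ)/def2-SVP. Of the two frontier pairings, the gap from the HOMO of partner A to the LUMO of partner B at B3LYP-D3(BJ)/def2-SVP, 6.9 eV, is larger than the gap from the HOMO of partner B to the LUMO of partner A at B3LYP-D3(BJ)/def2-SVP, 6.3 eV.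

The energies remain. Unless something else is named, barriers are counted from the separated molecules and given in free energy (harmonic, 1 M), in the gas phase, at ωB97M-V/def2-TZVP//B3LYP-D3(BJ)/def2-SVP. Reshaping the partners for the saddle point comes at a cost: the electronic distortion energy of partner B at B3LYP-D3(BJ)/def2-SVP in the gas phase, 10.4 kcal/mol, is smaller than that of partner A, 13.8 kcal/mol. Set against that cost stands an electronic interaction energy of -21.5 kcal/mol between the two distorted partners at the transition state at B3LYP-D3(BJ)/def2-SVP in the gas phase. For the overall step the calculation gives a reaction energy that comes to -49.9 kcal/mol between the separate, relaxed molecules of the two sides, in free energy (harmonic, 1 M) at ωB97M-V/def2-TZVP//B3LYP-D3(BJ)/def2-SVP in the gas phase. The electronic climb comes out as a barrier of 2.6 kcal/mol above the separated molecules, in electronic energy at B3LYP-D3(BJ)/def2-SVP in the gas phase. The answer to the question of height is a barrier of 21.2 kcal/mol above the separated molecules, in free energy (harmonic, 1 M) at ωB97M-V/def2-TZVP//B3LYP-D3(BJ)/def2-SVP in the gas phase. The blind forecast of 28.0 kcal/mol for the barrier in free energy (harmonic, 1 M) above the separated molecules at ωB97M-V/def2-TZVP//B3LYP-D3(BJ)/def2-SVP in the gas phase lies 6.8 kcal/mol over the calculated value.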